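In `C[C@@H:11]1[CH2:7][C@@H:5]2[CH:6]=[CH:4][C@H:8]1[CH:1]=[CH:3]2>>C[CH:11]=[CH2:7].[cH:5]1[cH:6][cH:4][cH:8][cH:1][cH:3]1`, C5-C7 and C8-C11 break; nothing has to be made between atoms that start unbonded. The step drawn here, read from left to right, is a retro-Diels-Alder loss of an alkene from a bicyclooctadiene to an arene.

How is the reactant built? Its two bridgeheads, C5 and C8, each carry one hydrogen and are linked by three bridges: the double bonds C6-C4 and C1-C3, and the saturated pair C7-C11. C7 is a methylene carbon; C11 carries the methyl group and one hydrogen.

Which molecule leaves? It is propene: C11-C7 rises to a double bond, with the methyl group on C11 and C7 as the methylene end.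

What becomes of the six remaining carbons? They make up benzene: C5-C6, C5-C3, C4-C8 and C8-C1 gain double-bond character, while C6-C4 and C1-C3, drawn double in the reactant, become bonds of the benzene ring.

The geometries are those optimised in the gas phase, and a solvent model enters by single-point energies on them; barriers are heights above the reactant at its lowest located minimum; every barrier here is an electronic energy at B3LYP-D3(BJ)/def2-SVP. From the gas phase to a conductor-like polarizable continuum model of toluene this step's barrier goes from 28.5 kcal/mol to 28.3 kcal/mol, and the shift is -0.2 kcal/mol. Among the steps counted for the class, 158 in all, this change of medium moves the barrier by -0.4 kcal/mol in the median; -0.6 kcal/mol to -0.1 kcal/mol covers eight of ten steps; this step, itself counted, lies within that span. Where a further step of this class comes in, the barrier in the conductor-like model of toluene is estimated as the one in the gas phase less 0.4 kcal/mol, the margin being 0.3 kcal/mol, the farthest that the span runs from its median; the margin takes up the spread of the shift: how near a continuum model comes to a real solvent is another matter; at 0.3 kcal/mol the margin is over half of the median's 0.4 kcal/mol: the rule says which way the barrier shifts rather than how far. For the step at hand, 28.5 kcal/mol less 0.4 kcal/mol gives 28.1 kcal/mol, while the conductor-like model of toluene gives 28.3 kcal/mol, so that 0.2 kcal/mol lies between the two, inside the margin; the barrier in the gas phase, left as it is, lies just as far from the value computed in the conductor-like model of toluene, 0.2 kcal/mol. On the same geometries the more reliable ωB97M-V/def2-TZVP gives this step a gas-phase barrier of 35.5 kcal/mol.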